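`CC(C)(C)[O-:7].CC(C)[CH2:3][Br:1]`

This case turns on two bonds at one carbon: O7-C3 forms and C3-Br1 breaks, in the reaction as drawn, `CC(C)(C)[O-:7].CC(C)[CH2:3][Br:1]>>CC(C)[CH2:3][O:7]C(C)(C)C.[Br-:1]`. The anion `CC(C)(C)[O-:7]` carries its formal negative charge on O7, and O7 is bonded to a single carbon, which in turn bears three methyl groups. The neutral partner `CC(C)[CH2:3][Br:1]` has C3 as a methylene carbon, bonded to Br1 and to a carbon that bears two methyl groups and one hydrogen. On the product side, `CC(C)[CH2:3][O:7]C(C)(C)C` holds O7 between C3 and the carbon with the three methyl groups, and `[Br-:1]` is the bromide ion. The formal negative charge has therefore passed from O7 to Br1 in the drawing. C3 is the one atom that stands in both changing bonds. Counted over both sides, the drawn atoms are the same, and the skeleton of each partner stays as drawn apart from these two bonds. As drawn, from left to right, this step is a bimolecular nucleophilic substitution of an alkyl halide by an anion.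

The drawn structures give none of the heights or distances of the path between these ends, and for those the account turns to the calculation. Two conventions apply from here on. The bond orders are of Wiberg's kind, in the IAO basis and the charges are IAO charges. Unless something else is named, barriers are counted from the complex of the two partners and given in electronic energy, in a conductor-like polarizable continuum model of acetonitrile, at B3LYP-D3(BJ)/ma-def2-SVP (with p functions on hydrogen); the geometries were optimised in that medium too. The path has a single stage.

Taking the path from the reactant end, the atoms to look at are O7, C3 and Br1, and the two distances that join C3 to its neighbours O7 and Br1. Once 26% of the stretch of the path in which the bonds change lies behind, the electronic energy at B3LYP-D3(BJ)/ma-def2-SVP (with p functions on hydrogen) in a conductor-like polarizable continuum model of acetonitrile has come to 6.6 kcal/mol above the complex of the two partners; O7-C3 measures 2.50 Å (bond order 0.14), C3-Br1 measures 2.25 Å (0.70).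

On the way from C3-Br1 to O7-C3, where does the transition state lie? 36% of the stretch of the path in which the bonds change lies before the transition state. The two forming and breaking bonds have made 32% of their change in bond order at the transition state, on average: by that measure (under 40% early, over 60% late) it is early; where it lies on the way, in per cent of the stretch, is another measure.

And how high is the barrier to exchanging Br1 for O7 at C3? For the transition state, the calculation gives a 7.3 kcal/mol barrier above the complex of the two partners, in electronic energy at B3LYP-D3(BJ)/ma-def2-SVP (with p functions on hydrogen) in a conductor-like polarizable continuum model of acetonitrile. Beside it stands an 8.9 kcal/mol barrier above the complex of the two partners, in electronic energy at ωB97M-V/def2-TZVP//B3LYP-D3(BJ)/ma-def2-SVP (with p functions on hydrogen) in a conductor-like polarizable continuum model of acetonitrile.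

At the next point of interest, O7-C3 and C3-Br1 are again the bonds to read. Once 75% of the stretch of the path in which the bonds change lies behind, the electronic energy at B3LYP-D3(BJ)/ma-def2-SVP (with p functions on hydrogen) in a conductor-like polarizable continuum model of acetonitrile has come to 9.2 kcal/mol below the complex of the two partners; O7-C3 measures 1.87 Å (bond order 0.70), C3-Br1 measures 2.79 Å (0.11). The point at 75% of that stretch is not the path's end: its energy stands 41.6 kcal/mol above the minimum at the product end of the path. The calculation finds a reaction energy that comes to -50.8 kcal/mol between the minima at the two ends of the path, in electronic energy at B3LYP-D3(BJ)/ma-def2-SVP (with p functions on hydrogen) in a conductor-like polarizable continuum model of acetonitrile.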